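Both paths start from one bicyclic structure, `C[Si](C)(C)C[C:8]1=[C:6](C#N)[C@@H:9]2O[C@H:3]1[CH:7]=[CH:5]2`. Its bridgehead atoms C9 and C3 are linked three ways: through the ring oxygen, through the pair C6 and C8, and through the pair C5 and C7. Each carbon bridge carries a double bond as drawn. The cyano group stands on C6 and the trimethylsilylmethyl group on C8, while C5 and C7 each bear one hydrogen. On both paths the oxygen bridge stays in place, two carbon-carbon bonds break, none forms, and C9 and C3 end up as ring carbons of a furan.

Which carbon bridge leaves? That is the fork. One path breaks C9-C6 and C3-C8, as `C[Si](C)(C)C[C:8]1=[C:6](C#N)[C@@H:9]2O[C@H:3]1[CH:7]=[CH:5]2>>C[Si](C)(C)C[C:8]#[C:6]C#N.o1[cH:9][cH:5][cH:7][cH:3]1` sets out. The substituted bridge departs here, with a triple bond joining C8 and C6 and a substituent on each end, and the furan that stays behind has no substituents at all. The other path breaks C9-C5 and C3-C7, as `C[Si](C)(C)C[C:8]1=[C:6](C#N)[C@H:9]2O[C@@H:3]1[CH:7]=[CH:5]2>>C[Si](C)(C)C[c:8]1[c:6](C#N)[cH:9]o[cH:3]1.[CH:5]#[CH:7]` sets out. Here the bare bridge departs with a triple bond between C5 and C7, and both substituents remain on neighbouring carbons of the furan. The reactants in these two drawings are mirror images, but the hand is arbitrary: either enantiomer can take either path.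

How far have the breaking bonds stretched at each saddle point? Start with the bridge that carries the substituents. C3-C8 at the transition state of the loss of more substituted bridge path, 2.03 Å, is shorter than C9-C6, 2.27 Å.

Now the same two kinds of bond to the bare bridge. C9-C5 at the transition state of the loss of less substituted bridge path, 2.12 Å, is shorter than C3-C7, 2.23 Å.

How high does each path stand above the common starting structure? Energies come next: barriers are counted from the reactant at its lowest located minimum; unless something else is named they are given in electronic energy, in the gas phase, at ωB97M-V/def2-TZVP//B3LYP-D3(BJ)/def2-SVP. From the loss of more substituted bridge path to the loss of less substituted bridge path the barrier in electronic energy above the reactant at its lowest located minimum at ωB97M-V/def2-TZVP//B3LYP-D3(BJ)/def2-SVP in the gas phase goes up by 3.8 kcal/mol, from 40.2 kcal/mol to 44.0 kcal/mol. With that gap, the loss of more substituted bridge path is favoured over the loss of less substituted bridge path, of the paths computed.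

What does the complete separation come to, with the fragments apart? The reaction energy in electronic energy between the separate, relaxed molecules of the two sides at ωB97M-V/def2-TZVP//B3LYP-D3(BJ)/def2-SVP in the gas phase on the loss of more substituted bridge path, 16.7 kcal/mol, is lower than that on the loss of less substituted bridge path, 20.2 kcal/mol.

Where along its own path does each saddle point stand? Progress and charges need their convention: charges are IAO charges and bond orders are Wiberg bond orders in the IAO basis, at B3LYP-D3(BJ)/def2-SVP. The transition state of the loss of more substituted bridge path is central, and the transition state of the loss of less substituted bridge path is late.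

Do the bridgeheads tell the two saddle points apart? The charge on C9 at the transition state of the loss of more substituted bridge path, 0.07 e, and that at the transition state of the loss of less substituted bridge path, 0.07 e, are about the same. At the other bridgehead the calculation has 0.06 e on C3 at the transition state of the loss of more substituted bridge path, beside 0.04 e on C3 at the transition state of the loss of less substituted bridge path.

And the atoms of the departing bridge? The substituted bridge carries 0.01 e on C8 at the transition state of the loss of more substituted bridge path and -0.16 e on C6. The bare bridge carries -0.21 e on C7 at the transition state of the loss of less substituted bridge path and -0.21 e on C5.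

How far does the gap hang on the method? The barrier in electronic energy above the reactant at its lowest located minimum at B3LYP-D3(BJ)/def2-SVP in the gas phase on the loss of less substituted bridge path, 40.1 kcal/mol, is higher than that on the loss of more substituted bridge path, 33.0 kcal/mol.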